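Notes to self on the ylide plus alkyne cycloaddition, starting from the drawings. In `C/[N+:7]([CH2-:6])=[CH:8]/C#N` the nitrogen N7 carries a methyl group and the formal positive charge. On one side of it sits C6, a bare methylene end with the formal negative charge. On the other side sits C8, which bears one hydrogen and the cyano group. In `COC[C:2]#[CH:9]` the triple bond joins C2 and C9. C9 is the terminal carbon and has only a hydrogen, while C2 holds the methoxymethyl group.

The product is `COC[C:2]1=[CH:9][C@@H:8](C#N)[N:7](C)[CH2:6]1`. Reading it against the two reactants: C8-C9 forms and C6-C2 forms, so a ring closes. That ring, as drawn in the product, has five members: C2, C9, C8, N7 and C6. The cyano-bearing carbon ends up next to the unsubstituted alkyne carbon, and the methylene end is joined to the carbon with the methoxymethyl group. C9-C2 drops to a double bond inside the ring, N7-C8 drops to a single bond, and the formal charges on N7 and C6 are gone. C8 becomes a stereocentre.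

The saddle point and the minima on both sides were optimised at B3LYP-D3(BJ)/def2-SVP in the gas phase; every other level below is a single point on those structures.

Questions I want answered here. How high is the barrier at the level of the geometries? What does each of the other levels give for it? By how much does each one differ from the geometry's own level, and in which direction? What is the reaction energy at each of them?

Convention before any energy: what follows is electronic energy at B3LYP-D3(BJ)/def2-SVP in the gas phase wherever nothing else is named, with each barrier counted from the separated molecules.

Barriers, all four in one line: keeping the structures of the saddle point and of the minima on both sides as B3LYP-D3(BJ)/def2-SVP gave them, the barrier in electronic energy above the separated molecules in the gas phase is 0.0 kcal/mol at B3LYP-D3(BJ)/def2-SVP, 6.1 kcal/mol at B3LYP/6-31G(d), 1.5 kcal/mol at M06-2X/6-311+G(d,p) and 0.0 kcal/mol at M06-2X/6-31G(d).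

Reaction energies next, same order of levels. At the geometry's own level there is a reaction energy in electronic energy between the separate, relaxed molecules of the two sides at B3LYP-D3(BJ)/def2-SVP in the gas phase that comes to -75.0 kcal/mol. The second entry is a reaction energy in electronic energy between the separate, relaxed molecules of the two sides at B3LYP/6-31G(d)//B3LYP-D3(BJ)/def2-SVP in the gas phase that comes to -70.7 kcal/mol. Then comes a reaction energy in electronic energy between the separate, relaxed molecules of the two sides at M06-2X/6-311+G(d,p)//B3LYP-D3(BJ)/def2-SVP in the gas phase that comes to -75.2 kcal/mol. The fourth entry is a reaction energy in electronic energy between the separate, relaxed molecules of the two sides at M06-2X/6-31G(d)//B3LYP-D3(BJ)/def2-SVP in the gas phase that comes to -81.8 kcal/mol.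

Now the shifts of the barrier, again in that order. Set against B3LYP-D3(BJ)/def2-SVP, B3LYP/6-31G(d)//B3LYP-D3(BJ)/def2-SVP raises the barrier, counted from the separated molecules, by 6.1 kcal/mol, both in electronic energy in the gas phase. Set against B3LYP-D3(BJ)/def2-SVP, M06-2X/6-311+G(d,p)//B3LYP-D3(BJ)/def2-SVP raises the barrier, counted from the separated molecules, by 1.5 kcal/mol, both in electronic energy in the gas phase. Set against B3LYP-D3(BJ)/def2-SVP, M06-2X/6-31G(d)//B3LYP-D3(BJ)/def2-SVP moves the barrier, counted from the separated molecules, by 0.0 kcal/mol, which counts as about the same, both in electronic energy in the gas phase.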